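What do the two channels share? Both begin at the same reactant, `C[C:4](N)([NH:5][C:8](=O)O)[CH3:9]`. In it C4 holds two methyl groups, an amino group and N5, and N5 holds a hydrogen, H5, and the carboxyl carbon C8. In both channels the methyl carbon C9 is taken from C4: C4-C9 breaks. In both, the drawn products show C4-N5 as a double bond where the reactant has a single one. In both, the reacting atoms form a ring of four atoms at the transition state.

Where is the fork? It lies in what C9 takes from N5. In channel 2, written `C[C:4](N)([NH:5][C:8](=O)O)[CH3:9]>>[H]/[N:5]=[C:4](\C)N.O=[C:8](O)[CH3:9]`, C9-C8 forms and N5-C8 breaks; the products are the amidine `[H]/N=C(\C)N` and acetic acid, `CC(=O)O`. In channel 1, written `C[C:4](N)([NH:5]C(=O)O)[CH3:9]>>C/[C:4](N)=[N:5]/C(=O)O.[CH4:9]`, C9-H5 forms and N5-H5 breaks; the products are `C/C(N)=N/C(=O)O` and methane. The open questions are these. How far apart are the reacting atoms at each saddle point? How far has each bond changed there? How high is each barrier?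

Take channel 2 and ask for the distances. Its optimised saddle point has C9-C8 at 2.17 Å and C4-C9 at 2.45 Å and N5-C8 at 1.47 Å at the transition state of channel 2. On the two distances to the methyl carbon: C4-C9 at the transition state of channel 2, 2.45 Å, is longer than C9-C8, 2.17 Å. A distance alone does not say what share of its change a bond has made, and for that a measure is needed: bond orders are Wiberg bond orders in the IAO basis, at B3LYP-D3(BJ)/def2-SVP on the data set's geometries. By that measure C4-C9 stands at 79% of its change in bond order at the transition state of channel 2, while C9-C8 stands at 38% of its change in bond order and N5-C8 stands at 28% of its change in bond order. Set against the new bond, at the transition state of channel 2, C9-C8 is less advanced than C4-C9. Set against the other breaking bond, at the transition state of channel 2, N5-C8 is less advanced than C4-C9.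

The same questions go to channel 1. The geometry there shows C9-H5 at 1.77 Å and N5-H5 at 1.12 Å and C4-C9 at 2.63 Å at the transition state of channel 1. In shares of bond order, C4-C9 stands at 80% of its change in bond order, whereas C9-H5 stands at 24% of its change in bond order and N5-H5 stands at 31% of its change in bond order. For the methyl carbon's two bonds, at the transition state of channel 1, C4-C9 is further along than C9-H5. For the two breaking bonds, C4-C9 is further along than N5-H5 at the transition state of channel 1. On where each saddle point stands between its two sides, the transition state is central in both channels.

Now the energies, and what has to be known is what kind they are. A word on convention: what follows is electronic energy at B3LYP-D3/TZVP in the gas phase wherever nothing else is named, with each barrier counted from the reactant as the data set optimised it on its own. The energies are the RGD1 data set's own, at B3LYP-D3/TZVP; the set assigned each saddle point to its reaction with a trained classifier and reports no path followed from any of them at a DFT level; bond orders and charges are ours, at B3LYP-D3(BJ)/def2-SVP on the data set's geometries.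

What does each product side come to? In the calculation, the reaction energy in electronic energy at B3LYP-D3/TZVP in the gas phase (between the molecules of the two sides, each as the data set optimised it on its own) on channel 1, 6.0 kcal/mol, is lower than that on channel 2, 21.1 kcal/mol.

How high are the barriers? The computed answer is that from channel 1 to channel 2 the barrier in electronic energy at B3LYP-D3/TZVP in the gas phase (above the reactant as the data set optimised it on its own) goes down by 1.9 kcal/mol, from 85.2 kcal/mol to 83.3 kcal/mol.

Is that gap enough for a verdict? On that point, channel 2 and channel 1 lie too close to name a winner.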